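The forecaster had the drawn structures and the list of bonds that change, and nothing else: no barrier, no distance, no energy from the calculation. As a chemist reading a scheme, start where it started, with the reaction as drawn: `C1c2c(ccc(OC)c2)CN([c:6]2[cH:1][cH:3]cc(-c3nc4c(cc(cc4)OC)[nH]3)c2)C1.[CH3:5]>>[CH3:5][C@H:1]1[CH:3]=CC(=C[C:6]1N1CCc2cc(OC)ccc2C1)c1[nH]c2c(n1)ccc(OC)c2`

The change drawn is an addition of a small carbon radical to a carbon of a six-membered aromatic ring.

The substrate has a central six-membered ring with two substituents. C6 carries the nitrogen of the methoxy-bearing bicyclic amine, and the ring carbon two atoms further round carries the methoxybenzimidazole. C1 and C3 each bear one hydrogen in the substrate. In the drawn product, C1 bears a hydrogen and the methyl carbon C5, and the odd electron is drawn on C6. The new bond C1-C5 forms, and the ring bonds C6-C1 and C1-C3 drop to single bonds.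

From this picture, the forecaster reasoned that the ring would lose its aromatic character in exchange for a strong carbon-carbon bond. It reasoned from methyl radical addition to plain benzene as a yardstick. The forecaster judged that attack at C1 would put spin on C6, on C3 and on the carbon bearing the heteroaryl group. It expected the heteroaryl group to give the largest stabilization. The forecaster thought the nitrogen on C6 would add some further stabilization. Part of this stabilization should be felt at the saddle point, and the barrier should then sit a little below the benzene yardstick. The forming C1-C5 bond was expected to be similar to the benzene case or slightly longer.

Now the calculation. For the energies, the scale is gas-phase electronic energy, from the separated molecules.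

The origin of both energies and geometries is OrbMol v2 (a neural network potential).

Over the whole step, the computation finds a reaction energy of -23.1 kcal/mol between the separated, relaxed molecules of the two sides. The addition itself has a barrier that comes to 6.3 kcal/mol. The blind guess of 6.0 kcal/mol for the barrier proved 0.3 kcal/mol too low. The path was traced from one initial conformer.

Next, the ring around the point of attack. The ring bond next to the nitrogen-bearing carbon shows a C6-C1 length of 1.40 Å at the path's reactant end, a C6-C1 distance of 1.43 Å at the transition state and a C6-C1 distance of 1.51 Å at the end of the path. On the other side of C1, the ring has C1-C3 at 1.39 Å at the path's start, a C1-C3 distance of 1.41 Å at the saddle and a C1-C3 distance of 1.50 Å at the product end.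

That leaves the new bond. The finished methyl group sits at a C1-C5 distance of 1.54 Å at the product end of the path. The saddle point has a C1-C5 distance of 2.24 Å in the transition structure. The forecast of 2.32 Å for C1-C5 turned out 0.08 Å too long. The potential approximates ωB97M-V with def2-TZVPD. To agree with DFT on steps of this kind, the energy of the separated reactants was raised by four tenths of a kcal/mol.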